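Take nothing on trust and start with the drawing: `O=c1o[cH:9][cH:1][cH:5][c:2]1F.FC(F)[C:3]#[CH:6]>>O=C1O[C@H:9]2[CH:1]=[CH:5][C@:2]1(F)[CH:6]=[C:3]2C(F)F`. In `O=c1o[cH:9][cH:1][cH:5][c:2]1F`, C2 carries the fluorine and is bonded to the carbonyl carbon, while C9 carries a hydrogen and is bonded to the ring oxygen. In `[CH:6]#[C:3]C(F)F`, C3 carries the difluoromethyl group and C6 carries a hydrogen. The new bonds are C2-C6 and C9-C3, and no bond breaks. The step drawn here, read from left to right, is a Diels-Alder reaction of a 2-pyrone with an alkyne.

What might one foresee from these structures alone? The forecaster reasoned that the path should pass one transition state in one stage, since both bonds would form and nothing would break. The forecaster reasoned that both partners would be electron-poor, so that the orbital stabilisation should be weak. The forecaster expected the ring to give up its delocalisation and the alkyne to bend, and both costs should push the barrier up. The forecaster expected C2-C6 to form earlier and C9-C3 to lag, on the mistaken premise that the carbonyl and the fluorine would enlarge the orbital coefficient at C2; a carbonyl there instead enlarges the LUMO coefficient at the far end of the diene, C9. The forecaster concluded that the transition state should lie late, because the barrier would be high and the ring would resist distortion.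

What does the calculation say? Its terms come first: energies are given in electronic energy at B3LYP-D3(BJ)/def2-SVP in the gas phase, unless something else is named, and a barrier is counted from the complex of the two partners. Likewise, charges are IAO charges and bond orders are Wiberg bond orders in the IAO basis.

How close are C2 and C6, and C9 and C3, partway up the climb? 26% into the stretch of the path in which the bonds change, the electronic energy at B3LYP-D3(BJ)/def2-SVP in the gas phase stands at 19.5 kcal/mol above the complex of the two partners; C2-C6 is 2.38 Å long (bond order 0.16), C9-C3 is 2.38 Å long (0.16).

Where, then, is the summit? The transition state lies at 41% of the stretch of the path in which the bonds change.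

And how high is it? One answer is a barrier of 24.2 kcal/mol in electronic energy above the complex of the two partners at ωB97M-V/def2-TZVP//B3LYP-D3(BJ)/def2-SVP in the gas phase. The path's own figure is a barrier of 21.9 kcal/mol in electronic energy above the complex of the two partners at B3LYP-D3(BJ)/def2-SVP in the gas phase. The blind forecast of 31.0 kcal/mol for the barrier in electronic energy above the complex of the two partners at B3LYP-D3(BJ)/def2-SVP in the gas phase lies 9.1 kcal/mol over the calculated value.

Now the position of the summit: the blind forecast that the transition state would be late does not hold: the two forming bonds have made 32% of their change in bond order at the transition state, on average: by that measure (under 40% early, over 60% late) it is early; where it lies on the way, in per cent of the stretch, is another measure.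

Which of C2-C6 and C9-C3 stands further along at that summit? At the transition state, C9-C3 and C2-C6 are about equally far along.

Do the two bonds change one after the other over the whole stretch? C2-C6 reaches half of its change at 54% of the stretch of the path in which the bonds change, and C9-C3 reaches half of its change at 52% of that stretch. The blind forecast that C2-C6 would change before C9-C3 along the path stays open: the calculation does not settle it.

For the path as a whole, the forecast that the path would run in one stage holds: the path runs in one stage.

What do C2-C6 and C9-C3 look like on the far side of the summit? 76% into the stretch of the path in which the bonds change, the electronic energy at B3LYP-D3(BJ)/def2-SVP in the gas phase stands at 0.6 kcal/mol below the complex of the two partners; C2-C6 is 1.89 Å long (bond order 0.75), C9-C3 is 1.78 Å long (0.81).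

At 76% of that stretch the path is not yet at its end: the energy there lies 34.0 kcal/mol above the minimum at the product end of the path. The calculation gives a reaction energy of -34.6 kcal/mol in electronic energy between the minima at the two ends of the path at B3LYP-D3(BJ)/def2-SVP in the gas phase.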